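In `N#C[C:1]1=[C:5](c2ccoc2)[C@@H:9]2O[C@H:3]1[CH:6]=[CH:4]2>>N#C[C:1]#[C:5]c1ccoc1.o1[cH:9][cH:4][cH:6][cH:3]1`, C1 carries a cyano group and C5 a furyl ring attached through its beta carbon, while C9, bonded to C5, and C3, bonded to C1, each carry one hydrogen and the bridging oxygen. As drawn, from left to right, this step is a retro-Diels-Alder loss of an alkyne from a 7-oxanorbornadiene to a furan. The reactant `N#C[C:1]1=[C:5](c2ccoc2)[C@H:9]2[CH:4]=[CH:6][C@@H:3]1O2` is bicyclic: the six carbons C1, C5, C9, C4, C6 and C3 form one ring, and a single oxygen spans C9 and C3. Its two carbon-carbon double bonds are C1-C5 and C4-C6, and C4 and C6 each bear one hydrogen. The alkyne `N#C[C:1]#[C:5]c1ccoc1` contains C1 and C5 with their substituents. The furan `[cH:6]1[cH:4][cH:9]o[cH:3]1` is unsubstituted, its ring made of the oxygen with C9, C4, C6 and C3, and one hydrogen on each of these carbons. Two bonds break, C9-C5 and C3-C1, and no bond is new between atoms that were unbonded in the reactant. C1-C5 is double in the reactant and triple in the alkyne. C9-C4 and C6-C3, single in the reactant, are the double bonds of the furan, and C4-C6 drops to a single bond. Both levels are run on one set of geometries, from B3LYP-D3(BJ)/def2-SVP; all energies are electronic energies in the gas phase; each reaction energy is taken between the separate, relaxed molecules of the two sides. The reaction energy of this step is 5.7 kcal/mol at B3LYP/def2-SVP, 14.6 kcal/mol at B3LYP-D3(BJ)/def2-SVP: a shift of +8.9 kcal/mol. Among the 242 steps counted for this class, the median shift is +7.0 kcal/mol and eight of ten fall between +5.5 kcal/mol and +10.2 kcal/mol; this step, one of those counted, lies inside that span. For a further step in this class, add 7.0 kcal/mol to the value at B3LYP/def2-SVP, and the result estimates that step's reaction energy at B3LYP-D3(BJ)/def2-SVP; 3.2 kcal/mol is the margin, that span's farthest reach from its median; it is the shift's spread that the margin measures: how near either level comes to the true value is another matter. On this step: 5.7 kcal/mol plus 7.0 kcal/mol gives 12.7 kcal/mol; the calculation at B3LYP-D3(BJ)/def2-SVP has 14.6 kcal/mol, a gap of 1.9 kcal/mol, inside the margin.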